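Student: Which bonds change in this ring, and what sits next to them?

Tutor: Start from the drawing of the step: `FC(F)[C:2]1=[CH:11][CH2:3][CH:8]=[CH:9][CH2:10]1>>FC(F)[c:2]1[cH:11][cH:3][cH:8][cH:9][cH:10]1.[H][H]`. As drawn, from left to right, this step is a loss of dihydrogen from a cyclohexa-1,4-diene to an arene. The difluoromethyl group sits on C2, a ring neighbour of C10. C3 and C10 are the two ring carbons that each carry two hydrogens, and the hydrogens that react are H3 on C3 and H10 on C10. The ring neighbours of C3 are C11 and C8, each with one hydrogen; the other ring neighbour of C10 is C9, also with one hydrogen. H3-C3 and C10-H10 break, and H3-H10 forms, giving dihydrogen. C3-C11, C3-C8, C2-C10 and C10-C9, drawn single in the reactant, each gain double-bond character. C11-C2 and C9-C8, drawn double in the reactant, become ring bonds of the arene. Every structure stays as optimised in the gas phase; a solvent model changes the energy alone; a barrier is counted from the reactant at its lowest located minimum; barriers are told in electronic energy, at B3LYP-D3(BJ)/def2-SVP. The barrier of this step is 47.6 kcal/mol in a conductor-like polarizable continuum model of acetonitrile, 47.9 kcal/mol in the SMD (solvation model based on density) continuum model of acetonitrile: the change of model shifts the barrier by +0.3 kcal/mol. Among the steps counted for the class, 117 in all, the barrier shifts by a median of +0.3 kcal/mol, in eight of ten steps by +0.2 kcal/mol to +0.3 kcal/mol; this step belongs to those counted and lies at the upper edge of that span. As for a further step of this class, add 0.3 kcal/mol to the value in the conductor-like model of acetonitrile, and the result estimates that step's barrier in the SMD model of acetonitrile; the margin that goes with the estimate is 0.1 kcal/mol (so far does the span reach from its median); the margin is on the shift alone, not on how true either model is. Put to this step, the rule gives 47.6 kcal/mol plus 0.3 kcal/mol, or 47.9 kcal/mol: to the tenth the barrier computed in the SMD model of acetonitrile; with nothing added the gap would be 0.3 kcal/mol.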